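How high is the barrier of this step, and what margin should I keep on a further step like it?

Begin with the groups on the reacting atoms, as drawn in `[H]/[N:8]=[CH:7]\C.C=[CH:1][CH2:6][NH2:3]>>[NH:3]=[CH2:6].C=[CH:1][CH:7](C)[NH2:8]`. The imine on the left has a methyl group and a hydrogen on C7 and one hydrogen on N8. In allylamine, C6 is a methylene carbon between the amino nitrogen N3 and the vinyl group, whose inner carbon is C1, and H3 is one of the two hydrogens on N3. A carbon-carbon bond forms, a hydrogen-nitrogen bond forms, a carbon-carbon bond breaks, a hydrogen-nitrogen bond breaks, a carbon-nitrogen single bond becomes a double bond and a carbon-nitrogen double bond becomes a single bond: this pattern the step shares with the other members of its class, steps that start from two molecules, all from a public data set, all recomputed at one level. In the steps of one class the same bonds change and the same ones share an atom; the members have at most 10 non-hydrogen atoms.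

By label, the carbon skeleton changes at C1: C6-C1 breaks and C1-C7 forms, a new bond from the vinyl carbon to the imine carbon. On the nitrogens, N3-H3 breaks and H3-N8 forms. C6-N3 rises to a double bond and C7-N8 drops to a single bond. At the saddle point these reacting atoms, C1, C6, N3, H3, N8 and C7, form a ring of six atoms. New in the products are methanimine, with C6 double-bonded to N3, and an amine in which C7 bears the vinyl group, the methyl group, a hydrogen and N8, and N8 bears the former H3 beside its own hydrogen.

Measured from the separated molecules, the two barriers share one level, B3LYP-D3(BJ)/def2-SVP in the gas phase, which also gave geometries and harmonic frequencies; in this class two molecules meet at the saddle point. A barrier with zero-point energy is the electronic barrier plus the change in the energy that vibrations retain at absolute zero. For this step the calculation gives 52.3 kcal/mol in electronic energy and 50.9 kcal/mol with zero-point energy: its correction is -1.4 kcal/mol. 91 steps of the class are counted: their median correction is -1.6 kcal/mol, and four of five run from -3.0 kcal/mol to -0.1 kcal/mol; this step's correction lies inside that range. With 1.6 kcal/mol taken off, the electronic barrier met the barrier with zero-point energy within 1.5 kcal/mol in at least four of five counted steps; the same serves for a further step of the class. Here: 50.7 kcal/mol with the median correction, 50.9 kcal/mol by the calculation: 0.2 kcal/mol apart, inside the margin.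

How often such an estimate holds was counted on some computed cases of the class; for further cases it may hold less often.

B3LYP-D3(BJ)/def2-SVP puts this step's electronic barrier too low: on the same geometries ωB97M-V/def2-TZVP gives 64.6 kcal/mol.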